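`CO[c:3]1[cH:7][cH:8]o[cH:5]1.FC(F)(F)[CH:9]=[O:1]`

Notes to self: two bonds to make, C8-C9 and C5-O1, and no connection to break outright, in `CO[c:3]1[cH:7][cH:8]o[cH:5]1.FC(F)(F)[CH:9]=[O:1]>>CO[C:3]1=[CH:7][C@H:8]2O[C@@H:5]1[O:1][C@H:9]2C(F)(F)F`. The step drawn here, read from left to right, is a hetero-Diels-Alder reaction of a diene with a heterodienophile.

The left side has two separate neutral molecules. The diene is `CO[c:3]1[cH:7][cH:8]o[cH:5]1`, a furan with a methoxy group on C3. Its two ends are C5 and C8, ring carbons that each carry one hydrogen. The heterodienophile is `[O:1]=[CH:9]C(F)(F)F`, trifluoroacetaldehyde: C9 is the carbonyl carbon, carrying the trifluoromethyl group and one hydrogen, and O1 is the carbonyl oxygen. The right side has one molecule, the bridged bicycle `CO[C:3]1=[CH:7][C@H:8]2O[C@@H:5]1[O:1][C@H:9]2C(F)(F)F`. The carbonyl carbon bonds to the diene end C8 through C8-C9, and the carbonyl oxygen bonds to the other end, C5, through C5-O1.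

Write the furan with alternating bonds, and its two double bonds are C3-C5 and C7-C8. C3-C5 drops to a single bond. C7-C8 drops to a single bond. C3-C7 rises to a double bond, and the methoxy group on C3 now stands on an end of that double bond. C9-O1 drops to a single bond. A new six-membered ring closes through C5, C3, C7, C8, C9 and O1, with the furan oxygen as a one-atom bridge between C5 and C8. C5, C8 and C9 are drawn as stereocentres in the product.

Geometries, harmonic frequencies and energies are all computed at B3LYP-D3(BJ)/def2-SVP in the gas phase; a reaction energy here is the product side's energy less the reactant side's, taken between the separate, relaxed molecules of the two sides; the class is one in which two molecules become one; free energies are for ideal gases at 298.15 K, each species at 1 atm. This step's reaction energy: -8.0 kcal/mol in electronic energy, 9.9 kcal/mol in free energy; the correction is +17.9 kcal/mol. By itself the entropy term is +15.0 kcal/mol: of two molecules' translation and rotation only one molecule's is left in the product; the rest of the correction, +2.9 kcal/mol, is zero-point energy and thermal enthalpy. Class aside, over 22,021 computed steps in which two molecules become one, none larger than 28 non-hydrogen atoms, +18.1 kcal/mol is the median correction, and from +16.1 kcal/mol to +19.7 kcal/mol lie four in five; a step of an unknown class can go by this: add 18.1 kcal/mol to its electronic reaction energy, give or take 2.0 kcal/mol. That count is mostly of cycloadditions, though, and a whole class of any kind can lie outside its margin, often at about 15 kcal/mol. Counting this class alone, 648 steps give a median correction of +18.7 kcal/mol, four in five between +17.1 kcal/mol and +19.4 kcal/mol; the step told here stands inside that range. On a further step of the class the estimate of the reaction energy in free energy is its electronic reaction energy plus 18.7 kcal/mol, give or take 1.6 kcal/mol, as far as that range reaches from the median; neither margin says how accurate a reaction energy is at this level: each measures the spread of the correction. The coarser rule, worked on this step, gives 10.1 kcal/mol where the calculation has 9.9 kcal/mol: 0.2 kcal/mol apart, inside the coarser rule's margin of 2.0 kcal/mol. With the class known, -8.0 kcal/mol plus 18.7 kcal/mol comes to 10.7 kcal/mol, which leaves 0.8 kcal/mol to the computed 9.9 kcal/mol, inside the class's margin of 1.6 kcal/mol; on this step the rule by the count of molecules is the closer of the two.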